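For the step `C[C:8]1(C)[CH:4]=[CH:5][C:7](C2CC2)=[CH:1][S:6]1>>C[C:8](C)=[CH:4]/[CH:5]=[C:7](/C1CC1)[CH:1]=[S:6]`, which bonds change, how high is the barrier, where does the transition state lie, and in how many stages does the path run?

Two methyl groups sit on C8, the ring carbon bonded to S6 and C4, and a cyclopropyl group sits on C7, the ring carbon between C5 and C1. The reactant is a six-membered ring with one sulfur atom. Reading the two drawings against each other, S6-C8 breaks. C8-C4 rises to a double bond, C5-C7 rises to a double bond and S6-C1 rises to a double bond, while C4-C5 drops to a single bond and C7-C1 drops to a single bond. As drawn, from left to right, this step is a six-electron ring opening of a 2H-thiopyran, in which the bond from sulfur to the saturated ring carbon breaks, to an open-chain thiocarbonyl compound with a cis middle double bond.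

From the structures one would expect a single concerted event through one transition state, with S6-C8 stretching while the two pi bonds shift along the chain. No intermediate should appear on the way. The forecaster reasoned that a carbon-sulfur double bond would be a poor pi bond compared with a carbon-carbon one. The open thiocarbonyl compound should then lie above the ring, and that should push the transition state toward the product side. A late transition state would be the result. The forecaster reasoned that the two methyl groups on C8 would lower the cost of stretching S6-C8, and that the weak thiocarbonyl group being formed would raise the barrier.

Now the energies. The level is B3LYP-D3(BJ)/def2-SVP in the gas phase and the energies are given in electronic energy, unless something else is named; a barrier is counted from the minimum at the reactant end of the path. The charges are IAO charges and the bond orders are of Wiberg's kind, in the IAO basis.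

The bond to watch is S6-C8. 2% into the stretch of the path in which the bonds change, the electronic energy at B3LYP-D3(BJ)/def2-SVP in the gas phase stands at 6.3 kcal/mol above the minimum at the reactant end of the path; S6-C8 is 2.00 Å long (bond order 0.89).

Where does the transition state lie? The transition state comes at 70% of the stretch of the path in which the bonds change. The blind forecast that the transition state would be late holds: judged by how far the bond change has come at the transition state, 73% (under 40% early, over 60% late), the transition state is late; the per cent of the stretch says where it lies on the way, which is another measure.

How high is the barrier? The calculation gives a barrier in electronic energy above the minimum at the reactant end of the path at ωB97M-V/def2-TZVP//B3LYP-D3(BJ)/def2-SVP in the gas phase that comes to 32.8 kcal/mol. Beside it stands a barrier in electronic energy above the minimum at the reactant end of the path at B3LYP-D3(BJ)/def2-SVP in the gas phase that comes to 24.4 kcal/mol. The blind forecast of 28.0 kcal/mol for the barrier in electronic energy above the minimum at the reactant end of the path at B3LYP-D3(BJ)/def2-SVP in the gas phase came out 3.6 kcal/mol too high.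

As for the shape of the path, the blind forecast that the path would run in one stage holds: along the path the bonds change in one stage. How far along does S6-C8 reach its midpoint? S6-C8 is half changed at 52% of the stretch of the path in which the bonds change.

The next place to read S6-C8 lies just beyond the saddle point. 74% into the stretch of the path in which the bonds change, the electronic energy at B3LYP-D3(BJ)/def2-SVP in the gas phase stands at 24.3 kcal/mol above the minimum at the reactant end of the path; S6-C8 is 2.67 Å long (bond order 0.24). At 74% of that stretch the path is not yet at its end: the energy there lies 4.7 kcal/mol above the minimum at the product end of the path. For the whole step the calculation finds a reaction energy in electronic energy between the minima at the two ends of the path at B3LYP-D3(BJ)/def2-SVP in the gas phase that comes to 19.6 kcal/mol.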